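`C=C(c1ccc(C)cc1)/[CH:9]=[CH:7]\[CH:4]=[CH:2]/[CH3:8]`

Which bonds have to be made and which broken? Two labels carry that question, H8-C9 and H8-C8, and you read the answer off the reaction as drawn: `C=C(c1ccc(C)cc1)/[CH:9]=[CH:7]\[CH:4]=[CH:2]/[CH3:8]>>C=C(c1ccc(C)cc1)[CH2:9]/[CH:7]=[CH:4]\[CH:2]=[CH2:8]`. The step drawn here, read from left to right, is a [1,5]-sigmatropic hydrogen shift.

What is the reactant? It is an open carbon chain with three double bonds in a row, each pair of them joined by one single bond. At one end stands C8, a methyl carbon carrying H8 and two other hydrogens. C8 is bonded to C2. Along the chain you then meet the cis double bond C2-C4, the single bond C4-C7 and the cis double bond C7-C9. C2, C4 and C7 each carry one hydrogen and no other group. C9 also carries one hydrogen, and it is bonded to a carbon that bears a para-tolyl ring and a methylene end joined by the third double bond.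

What happens at H8? H8-C8 breaks and H8-C9 forms. And along the chain? C2-C8 rises to a double bond and C4-C7 rises to a double bond. C2-C4 drops to a single bond and C7-C9 drops to a single bond.

What is new in the product? C8 is now a methylene end. C9 is a methylene carbon bearing the former H8, standing between C7 and the carbon with the para-tolyl ring. C2-C8 and C4-C7 now stand as a diene, with C4-C7 cis.

Both barriers are electronic energies in the gas phase, counted from the reactant at its lowest located minimum, on geometries from B3LYP-D3(BJ)/def2-SVP. Between M06-2X/def2-TZVP and ωB97M-V/def2-TZVP this step's barrier moves by 0.0 kcal/mol: from 39.8 kcal/mol to 39.8 kcal/mol. Eight of ten of the 502 steps of its class computed alike show a move between -0.4 kcal/mol and +1.0 kcal/mol, with a median of +0.2 kcal/mol: this step lies inside that span. A small median move, +0.2 kcal/mol: on a next step of this class computed alike allow for 0.8 kcal/mol around the barrier at M06-2X/def2-TZVP with the median added: so near the sum came to the barrier at ωB97M-V/def2-TZVP in eight of ten or more of these steps. On this step itself 39.8 kcal/mol with the median added gives 40.0 kcal/mol, 0.2 kcal/mol from the 39.8 kcal/mol at ωB97M-V/def2-TZVP: within that allowance.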